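The bonds to read off are those of `C[C:1](=[CH2:3])[CH-:8][N+:5](CC#N)=[CH2:7]>>C[C:1]1=[CH:8][N:5](CC#N)[CH2:7][CH2:3]1`. C7-C3 forms. N5-C7 drops to a single bond, C1-C3 drops to a single bond, and C8-C1 rises to a double bond. Read along the chain of the reactant: C3, C1, C8, N5, C7. The two ends of that chain are the two methylene carbons, and they are the atoms that join. C8 carries a formal negative charge and N5 a formal positive one, and the product carries neither. The product is a five-membered ring. The methyl group on C1 and the cyanomethyl group on N5 go through unchanged as drawn.

As drawn, from left to right, this step is a 1,5-electrocyclisation of a C-vinyl azomethine ylide.

How high is the saddle point on the way to that ring? How far does the quoted height move when the bookkeeping goes from bare electronic energy to the other kinds of energy? And where does the step end?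

Any barrier needs its label attached before it goes into a notebook. What follows is electronic energy at ωB97M-V/def2-TZVP on geometries from B3LYP-D3(BJ)/def2-SVP in the gas phase wherever nothing else is named, with each barrier counted from the reactant at its lowest located minimum. On that footing, this step has a barrier of 8.9 kcal/mol in electronic energy above the reactant at its lowest located minimum at ωB97M-V/def2-TZVP//B3LYP-D3(BJ)/def2-SVP in the gas phase. That is the bare figure, and each entry below starts from the same saddle point.

Now the corrections, one at a time. Zero-point energy is the vibrational energy that every molecule retains even in its lowest state. Counting that term, the step shows a barrier of 8.6 kcal/mol in electronic energy with zero-point energy above the reactant at its lowest located minimum at ωB97M-V/def2-TZVP//B3LYP-D3(BJ)/def2-SVP in the gas phase. Enthalpy is the next entry in the notebook, and there the step has a barrier of 8.1 kcal/mol in enthalpy above the reactant at its lowest located minimum at ωB97M-V/def2-TZVP//B3LYP-D3(BJ)/def2-SVP in the gas phase. Then comes free energy, where the calculation has a barrier of 9.3 kcal/mol in free energy (harmonic, 1 atm) above the reactant at its lowest located minimum at ωB97M-V/def2-TZVP//B3LYP-D3(BJ)/def2-SVP in the gas phase. A separate treatment of the low modes brings a barrier of 9.1 kcal/mol in free energy (low modes after Grimme, 1 atm) above the reactant at its lowest located minimum at ωB97M-V/def2-TZVP//B3LYP-D3(BJ)/def2-SVP in the gas phase.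

The standard state is the final thing on the list to change. With the harmonic treatment, the entry reads as a barrier of 9.3 kcal/mol in free energy (harmonic, 1 M) above the reactant at its lowest located minimum at ωB97M-V/def2-TZVP//B3LYP-D3(BJ)/def2-SVP in the gas phase. With the low modes handled separately, the step has a barrier of 9.1 kcal/mol in free energy (low modes after Grimme, 1 M) above the reactant at its lowest located minimum at ωB97M-V/def2-TZVP//B3LYP-D3(BJ)/def2-SVP in the gas phase.

Now for where the step leads. The step has a reaction energy in electronic energy between the minima at the two ends of the path at ωB97M-V/def2-TZVP//B3LYP-D3(BJ)/def2-SVP in the gas phase that comes to -50.7 kcal/mol. The step also has a reaction energy in electronic energy between the minima at the two ends of the path at B3LYP-D3(BJ)/def2-SVP in the gas phase that comes to -44.0 kcal/mol.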